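Notes for later, reactant end of the path: two separate molecules, and the step as drawn is `[CH:5]#[N+:1][NH-:4].C[C:8]#[C:7]c1ccc(F)cc1>>C[c:8]1[nH:4][n:1][cH:5][c:7]1-c1ccc(F)cc1`. The step drawn here, read from left to right, is a 1,3-dipolar cycloaddition of a nitrile imine to an alkyne.

Left side, the molecule with the nitrogens. C5 carries one hydrogen and a triple bond to N1. N1 has the formal positive charge and a single bond to N4. N4 carries one hydrogen and the formal negative charge. So the chain of three atoms reads C5, N1, N4, with its two ends at C5 and N4.

The other molecule: C7 and C8 share the triple bond. C8 carries the methyl group. C7 carries the phenyl ring, and that ring has a fluorine para to the alkyne.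

Right side: one five-membered ring, read round as C5, N1, N4, C8, C7, with the methyl group on C8, the fluorophenyl ring on C7, and one hydrogen each on C5 and N4. Comparing the two sides, two bonds form, C5-C7 and N4-C8, and the ends of the chain of three close onto the two alkyne carbons. So C8, with its methyl group, ends up bonded to N4, and C7, with its aryl ring, ends up bonded to C5. C5-N1 and C7-C8 are triple bonds on the left and ring bonds on the right.

That is all the drawings give. Now the calculation. The setting, unless another is named: electronic energy, B3LYP-D3(BJ)/def2-SVP, the gas phase, with a barrier measured from the complex of the two partners. Bond orders are Wiberg bond orders in the IAO basis.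

Where does the transition state lie? 21% of the stretch of the path in which the bonds change lies before the transition state.

How high does it stand? The climb comes out as a barrier of 14.8 kcal/mol at B3LYP-D3(BJ)/def2-SVP in the gas phase, in electronic energy, above the complex of the two partners. Beside it stands a barrier of 15.6 kcal/mol at ωB97M-V/def2-TZVP//B3LYP-D3(BJ)/def2-SVP in the gas phase, in electronic energy, above the complex of the two partners.

How far have the two forming bonds come at that transition state? Early or late is judged here by the bond orders: on average the two forming bonds have come 16% of their way at the transition state (early under 40%, late over 60%), which makes it early; the place on the way, in per cent of the stretch, is a second measure. The path runs in one stage.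

The pairs to watch along the path are C5 with C7 and N4 with C8. The point at 25% of the stretch of the path in which the bonds change has an electronic energy at B3LYP-D3(BJ)/def2-SVP in the gas phase of 14.6 kcal/mol above the complex of the two partners, with 2.25 Å for C5-C7 (bond order 0.27), 2.40 Å for N4-C8 (0.22).

Same two pairs again, C5 with C7 and N4 with C8. The point at 98% of that stretch has an energy of -81.1 kcal/mol, with 1.46 Å for C5-C7 (bond order 1.23), 1.46 Å for N4-C8 (1.17).

The point at 98% of that stretch is not the path's end: its energy stands 19.2 kcal/mol above the minimum at the product end of the path. The calculation gives a -100.3 kcal/mol reaction energy at B3LYP-D3(BJ)/def2-SVP in the gas phase, in electronic energy, between the minima at the two ends of the path.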